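The first thought on seeing the structures would be to look for the one new bond. The structures are `n1c(C#N)csc1C(N[c:7]1[cH:9][cH:5]cc(n1)Br)=O.F[C:2](F)F>>C1(Br)=N[C:7]([C@@H:9]([CH:5]=C1)[C:2](F)(F)F)NC(c1scc(n1)C#N)=O`.

The change drawn is an addition of a small carbon radical to a ring carbon of a six-membered aromatic ring.

Only C9-C2 is drawn as forming, and no bond is drawn as breaking. In the six-membered ring of the substrate, C9 stands between C7 and C5, and C7 carries the amide nitrogen. In the drawn product, C7-C9 and C9-C5 are single bonds.

What should the step cost? The forecaster reasoned that the new sigma bond would be strong and that the step would give off energy. The forecaster thought the trifluoromethyl radical strongly electrophilic and very reactive. The forecaster judged that the amide nitrogen would push some electron density onto C9. It expected the carbonyl group, the ring nitrogen and the bromine to draw density away. The forecaster concluded that the site would be about as reactive as benzene, or slightly better. The forecaster argued that the electronic barrier would be small. The forecaster reasoned that bringing two separate species together would cost much translational and rotational entropy, and that this cost would make up almost the whole free-energy barrier.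

How far apart should the two carbons stand at the saddle point? The forecaster reasoned that the transition state should be early. It expected the forming C9-C2 bond to stand well beyond its final length.

How large is the barrier? Gas-phase free energy (low modes treated after Grimme, at 298 K and 1 atm) is meant, counted from the separate molecules. The origin of both geometries and energies is the neural network potential OrbMol v2. For this addition the calculation arrives at a barrier that comes to 14.5 kcal/mol. The blind guess of 12.5 kcal/mol for the barrier lay 2.0 kcal/mol too low. The barrier rests on a single starting conformer.

How much energy separates the two sides? The step comes out with a -12.4 kcal/mol reaction energy between the isolated, relaxed molecules of the two sides.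

What happens in the ring? The optimised structures begin with C7-C9 measuring 1.39 Å at the reactant end of the path and C9-C5 measuring 1.38 Å at the path's reactant end. Next come C7-C9 measuring 1.42 Å in the transition state and C9-C5 measuring 1.40 Å in the transition state. Then come C7-C9 measuring 1.52 Å at the product end and C9-C5 measuring 1.50 Å at the product end, joined by C9-C2 measuring 1.53 Å at the path's end.

What remains is the new bond at the saddle point. For this bond, the computation finds C9-C2 measuring 2.24 Å at the transition state. The forecast of 2.30 Å for C9-C2 was 0.06 Å too long. The potential imitates ωB97M-V in def2-TZVPD. A shift fitted to DFT on similar steps raised the energy of the separated reactants by four tenths of a kcal/mol.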